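Bonds to make and break, by their labels, read straight off the drawing: `CC[N+:3](=[CH2:5])[O-:8].N#CC[N:9]=[CH2:1]>>CC[N:3]1[CH2:5][N:9](CC#N)[CH2:1][O:8]1`. The step drawn here, read from left to right, is a 1,3-dipolar cycloaddition of a nitrone to an imine.

C5-N9 and O8-C1 are the new bonds, each joining an atom of one molecule to an atom of the other. No bond is lost outright: C5-N3 drops to a single bond, and N9-C1 drops to a single bond. On the left, the nitrone has its nitrogen N3 with the formal positive charge, an ethyl group, a double bond to the methylene carbon C5 and a single bond to O8, which bears the formal negative charge. Its partner, the imine, has nitrogen N9 double-bonded to the methylene carbon C1, and N9 also carries a cyanomethyl group, a methylene carbon linking it to the cyano group. On the right stands one neutral molecule with no formal charges and a saturated five-membered ring, running N3, C5, N9, C1, O8 and closing at N3. Both ring nitrogens are substituted: ethyl on N3, cyanomethyl on N9. C5 lies between the two nitrogens, and C1 lies between N9 and O8.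

By reaction energy is meant the difference between the separate, relaxed molecules of the two sides; one set of geometries, optimised at B3LYP-D3(BJ)/def2-SVP, serves both levels; the comparison is of electronic energies in the gas phase. For this step the calculation gives a reaction energy of -19.4 kcal/mol at B3LYP/def2-SVP and of -25.6 kcal/mol at B3LYP-D3(BJ)/def2-SVP: a shift of -6.2 kcal/mol. Within the class, over 73 counted steps, the median shift is -7.5 kcal/mol, with eight of ten between -8.5 kcal/mol and -6.2 kcal/mol; this step, one of those counted, lies at the upper end of that span. On a further step of the class, the class's rule gives that step's reaction energy at B3LYP-D3(BJ)/def2-SVP as the one at B3LYP/def2-SVP less 7.5 kcal/mol, with a margin of 1.3 kcal/mol, that span's farthest reach from its median; such a margin covers the move from one level to the other and says nothing of the error left at the second. This step by the rule: -19.4 kcal/mol less 7.5 kcal/mol comes to -26.9 kcal/mol; the calculation at B3LYP-D3(BJ)/def2-SVP has -25.6 kcal/mol, 1.3 kcal/mol away, inside the margin.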